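`C[C@:9]12C[C@H:5]1[C:7](=O)[O:8]2`

Two bonds have to go in this step: C9-C5 breaks and C7-O8 breaks. The reactant `C[C@:9]12C[C@H:5]1[C:7](=O)[O:8]2` holds both of them in one four-membered ring made of C9, C5, C7 and O8. C9 carries a methyl group and the ring oxygen O8, C7 carries the carbonyl oxygen, and C5 bears one hydrogen. C9-C5 is shared with a three-membered ring, completed by a methylene carbon that is bonded to both atoms. In the product `C[C:9](C[CH:5]=[C:7]=O)=[O:8]` that methylene group links the two ends of an open chain. C5-C7 rises to a double bond, which makes a ketene of the C5, C7 and outer oxygen unit. C9-O8 rises to a double bond, which makes a methyl ketone. The four reacting atoms form a ring of four at the transition state.

Somebody who sees only these structures has to estimate the climb and the geometry at its top. The forecaster reasoned that a fragmentation of a four-membered lactone into a ketene and a carbonyl compound is costly on its own. Here, however, the opening of the fused three-membered ring should repay a good part of that cost. The methyl group and O8 were expected to support positive character at C9 as its bond to C5 lengthens. The expected barrier was therefore set well below that of the plain lactone. From such a barrier, joined to a step that should run strongly exothermic, the forecaster inferred an early transition state, with both breaking bonds stretched but still close to their rest values. The carbon-oxygen bond was expected to be the more stretched of the two, being polar and, in the forecaster's mistaken view, the weaker partner (the strained ring-fusion bond C9-C5 is the weaker one), while the carbon-carbon bond should show the smaller elongation.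

The geometry was optimised with B3LYP-D3(BJ)/def2-SVP in the gas phase. At this level the path runs in one stage, and the saddle point has a single imaginary frequency of 584i cm-1. The starting geometry shows C9-C5 measuring 1.51 Å at the reactant end of the path and C7-O8 measuring 1.39 Å. The saddle point shows C9-C5 at 1.95 Å and C7-O8 at 1.68 Å at the transition state. The bond orders give a second view of the same point: the Wiberg bond order (IAO basis) of C7-O8 at the transition state, 0.54, is larger than that of C9-C5, 0.39. The two bonds that take up double-bond character show a Wiberg bond order (IAO basis) of 1.30 for C5-C7 at the transition state and a Wiberg bond order (IAO basis) of 1.21 for C9-O8. Counted as progress, C9-C5 has come 58% of the way from its reactant to its product Wiberg bond order, and C7-O8 has come 50% of the way from its reactant to its product Wiberg bond order. The mode itself is shared out differently: C7-O8 makes up 63% of the motion in the imaginary mode, and C9-C5 makes up 37% of the motion in the imaginary mode. As for the charge at the methyl-bearing carbon, the calculation gives an IAO charge of 0.24 e on C9 at the reactant end of the path and an IAO charge of 0.39 e on C9 at the transition state.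

With the geometry settled, the energies can be asked for. This level of theory gives a barrier of 20.9 kcal/mol in electronic energy above the minimum at the reactant end of the path, and across the whole step a reaction energy of -14.6 kcal/mol in electronic energy.

The guesses can now be taken one at a time. On the height of the climb, the forecast of 25.0 kcal/mol for the barrier in electronic energy came out 4.1 kcal/mol too high. On the carbon-carbon distance, the blind forecast of 1.75 Å for C9-C5 at the transition state came out 0.20 Å too short. On the carbon-oxygen distance, the forecast of 1.90 Å for C7-O8 came out 0.22 Å too long. The guess that the carbon-oxygen bond would be the more stretched does not hold: C9-C5 has lengthened more. On the place of the saddle point along the path, the blind forecast that the transition state would be early does not hold: this is a central transition state.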